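In `[CH:4]#[N+:3][CH2-:9]` the atom C9 is a methylene end with a formal negative charge, bonded to N3, which carries the formal positive charge and a triple bond to C4, and C4 bears one hydrogen. In `Fc1c(F)c(F)c([C:2]#[CH:7])c(F)c1F` the triple bond joins C7, which bears one hydrogen, to C2, which bears a six-carbon ring with five fluorine atoms. The step as drawn is `[CH:4]#[N+:3][CH2-:9].Fc1c(F)c(F)c([C:2]#[CH:7])c(F)c1F>>Fc1c(F)c(F)c([C:2]2=[CH:7][CH:4]=[N:3][CH2:9]2)c(F)c1F`. The step drawn here, read from left to right, is a 1,3-dipolar cycloaddition of a nitrile ylide to an alkyne. Two bonds form, C4-C7 and C9-C2. C7-C2 and N3-C4 are each drawn triple on the left and double on the right. The product `Fc1c(F)c(F)c([C:2]2=[CH:7][CH:4]=[N:3][CH2:9]2)c(F)c1F` holds a five-membered ring with one nitrogen atom. C2 keeps the fluorinated ring.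

The forecaster reasoned that the ylide was a high-energy dipole with frontier orbitals close to those of simple alkynes. The fluorinated ring was expected to lower the empty orbital of the alkyne and to sharpen the match with the C9 end. The forecaster assumed that negative charge developing at C2 would be stabilised by that ring. The terminal C7 should offer an easy approach. The forecaster concluded that the aryl group would pull the barrier below that of an unactivated alkyne. For the overall change the forecaster pictured the dipole and one alkyne pi bond giving way to two new carbon-carbon single bonds. One carbon-carbon double bond would remain and a carbon-nitrogen double bond would be gained. The forecaster expected that trade to run strongly downhill because the ylide would be so unstable.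

The height of the barrier depends on what is counted, and from where. Unless something else is named, an energy here is an electronic energy at ωB97M-V/def2-TZVP on geometries from B3LYP-D3(BJ)/def2-SVP in the gas phase, and a barrier is counted from the separated molecules. The calculation gives a barrier of 6.6 kcal/mol in electronic energy above the separated molecules at ωB97M-V/def2-TZVP//B3LYP-D3(BJ)/def2-SVP in the gas phase. The blind forecast of 7.0 kcal/mol for the barrier in electronic energy above the separated molecules at ωB97M-V/def2-TZVP//B3LYP-D3(BJ)/def2-SVP in the gas phase came out 0.4 kcal/mol too high, which counts as a hit.

The minimum at the reactant end of the path offers a second zero, and from it the calculation finds a barrier of 10.8 kcal/mol in electronic energy above the complex of the two partners at ωB97M-V/def2-TZVP//B3LYP-D3(BJ)/def2-SVP in the gas phase. The distance between the two zeros can also be read on the level used for the geometries. Counted from the complex of the two partners the barrier in electronic energy at B3LYP-D3(BJ)/def2-SVP in the gas phase is 5.6 kcal/mol higher than counted from the separated molecules. The depth of the complex is no sharp number here: in a double-zeta basis close partners borrow each other's basis functions, and that lowers both the complex and the transition state by a few kcal/mol against the separated molecules.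

Next the geometries stay fixed and only the level of theory is exchanged. On the geometries optimised at B3LYP-D3(BJ)/def2-SVP, the saddle point's and those of the minima on both sides, the barrier in electronic energy above the separated molecules in the gas phase comes to 3.3 kcal/mol at B3LYP-D3(BJ)/def2-SVP, 5.1 kcal/mol at M06-2X/6-311+G(d,p), 6.6 kcal/mol at M06-2X/def2-TZVP and 6.6 kcal/mol at ωB97M-V/def2-TZVP. Set against B3LYP-D3(BJ)/def2-SVP, M06-2X/6-311+G(d,p)//B3LYP-D3(BJ)/def2-SVP raises the barrier, counted from the separated molecules, by 1.8 kcal/mol, both in electronic energy in the gas phase. Set against B3LYP-D3(BJ)/def2-SVP, M06-2X/def2-TZVP//B3LYP-D3(BJ)/def2-SVP raises the barrier, counted from the separated molecules, by 3.3 kcal/mol, both in electronic energy in the gas phase.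

Continuum solvent comes last. Going from the gas phase to a conductor-like polarizable continuum model of acetonitrile at B3LYP-D3(BJ)/def2-SVP, in electronic energy, raises the barrier, counted from the separated molecules, by 1.7 kcal/mol, and going from the gas phase to the SMD (solvation model based on density) continuum model of acetonitrile at B3LYP-D3(BJ)/def2-SVP, in electronic energy, raises the barrier, counted from the separated molecules, by 1.4 kcal/mol. Going from the gas phase to a conductor-like polarizable continuum model of toluene at B3LYP-D3(BJ)/def2-SVP, in electronic energy, moves the barrier, counted from the separated molecules, by 1.0 kcal/mol, which counts as about the same, and going from the gas phase to the SMD (solvation model based on density) continuum model of toluene at B3LYP-D3(BJ)/def2-SVP, in electronic energy, moves the barrier, counted from the separated molecules, by 0.6 kcal/mol, which counts as about the same.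

What remains is where the step leads. The step closes with a reaction energy in electronic energy between the minima at the two ends of the path at ωB97M-V/def2-TZVP//B3LYP-D3(BJ)/def2-SVP in the gas phase that comes to -93.0 kcal/mol. The geometry search yields a reaction energy in electronic energy between the minima at the two ends of the path at B3LYP-D3(BJ)/def2-SVP in the gas phase that comes to -89.9 kcal/mol. The calculation also holds a reaction energy in electronic energy between the separate, relaxed molecules of the two sides at ωB97M-V/def2-TZVP//B3LYP-D3(BJ)/def2-SVP in the gas phase that comes to -97.2 kcal/mol. The blind forecast of -66.0 kcal/mol for the reaction energy in electronic energy between the separate, relaxed molecules of the two sides at ωB97M-V/def2-TZVP//B3LYP-D3(BJ)/def2-SVP in the gas phase came out 31.2 kcal/mol too high.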